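`Cl[B:2](Cl)[CH2:1]/[CH:6]=[CH:9]/c1ccccn1>>Cl[B:2](Cl)[C@@H:9](c1ccccn1)[CH:6]=[CH2:1]`

`C[Si](C)(C)/[CH:9]=[CH:6]/[CH2:1][B:2](Cl)Cl>>C[Si](C)(C)[C@H:9]([CH:6]=[CH2:1])[B:2](Cl)Cl`

Each of the two reactions drawn here, read from left to right, is a 1,3-borotropic shift of an allylboron compound.

One group is swapped between the two structures: the substituent on C9 is a 2-pyridyl group in the 2-pyridyl member and a trimethylsilyl group in the trimethylsilyl member. The rest of each reactant is one skeleton, a three-carbon chain C1, C6, C9 with a dichloroboryl group on C1. C1 is a methylene carbon, and C6 and C9 share a trans double bond. The 2-pyridyl group is a ring of six atoms, five carbons and one nitrogen, attached through the carbon next to that nitrogen. The trimethylsilyl group is a silicon atom bearing three methyl groups, attached through the silicon. In both members boron passes from one end of the chain to the other: the B2-C9 bond forms and the B2-C1 bond breaks. C6-C9 drops to a single bond and C1-C6 rises to a double bond. The swapped group stands directly on C9, the atom that gains the bond to boron. Each product ends in a vinyl group on C9, and C9 also carries one hydrogen, the dichloroboryl group and the swapped group: four different substituents, so C9 is a stereocentre.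

Every barrier below is computed at B3LYP-D3(BJ)/def2-SVP in the gas phase; a gap is called only where it is larger than 1.0 kcal/mol; both members' barriers are counted from the reactant at its lowest located minimum; both kinds of energy are asked on one set of geometries, optimised at B3LYP-D3(BJ)/def2-SVP, with the harmonic frequencies from there; the free energies are for 298.15 K, each molecule taken as an ideal gas at 1 atm.

For the 2-pyridyl member the barrier in electronic energy is 24.5 kcal/mol, for the trimethylsilyl member it is 21.2 kcal/mol; the trimethylsilyl member's is the lower by 3.3 kcal/mol.

The barriers in free energy are 26.1 kcal/mol for the 2-pyridyl member and 23.8 kcal/mol for the trimethylsilyl member: the two lie 2.3 kcal/mol apart, and the trimethylsilyl member has the lower barrier.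

With the change of the kind of energy the 2-pyridyl member's barrier moves by +1.6 kcal/mol and the trimethylsilyl member's by +2.6 kcal/mol; taken as the trimethylsilyl member's barrier less the 2-pyridyl member's, the gap is -3.3 kcal/mol in electronic energy and -2.3 kcal/mol in free energy, a move of 1.0 kcal/mol.

With 90 pairs of 91 reactions of this class counted, the median size of a barrier's move is 2.5 kcal/mol, that of a gap's move 0.6 kcal/mol; 1.0 kcal/mol or less holds for eight of ten gaps; the order that is called in electronic energy, in 56 pairs, stands in free energy in 52, is turned round in none and is too close to call in 4; this pair is one of those counted.

Turning to a further pair of the class, the estimate of the gap in free energy is the gap in electronic energy, to within 1.0 kcal/mol in eight cases of ten; a barrier by itself moves by 2.5 kcal/mol in the median, at least twice as far as a gap (0.6 kcal/mol); the 1.0 kcal/mol comes from the spread of the gaps' moves and holds nothing of the error of the harmonic treatment.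

For this pair the gap's move is 1.0 kcal/mol: within the 1.0 kcal/mol of eight in ten; and the order stands: the lower barrier is the trimethylsilyl member's in electronic energy and in free energy.

How often such an estimate holds was counted on some computed cases of the class; for further cases it may hold less often.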